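Notes to self on one pair of reactions. Start with the drawing of the fluoro member: `C/[CH:8]=[CH:1]/[CH:3]=[CH:6]/Cl.FC[CH:7]=[O:2]>>C[C@@H:8]1[CH:1]=[CH:3][C@H:6](Cl)[O:2][C@@H:7]1CF`. The diene `C/[CH:8]=[CH:1]/[CH:3]=[CH:6]/Cl` is common to both members, with a methyl group on C8 and a chlorine on C6. The aldehyde `[O:2]=[CH:7]CF` offers its carbonyl carbon C7 and its oxygen O2, and C7 carries a methylene bearing fluorine. In the other member the aldehyde is `[O:2]=[CH:7]Cc1ccoc1`, and the same methylene bears a 3-furyl ring. So the varied group sits off the reacting atoms, on the methylene next to C7. Two bonds form, C8-C7 and C6-O2, and a ring of six atoms closes. C1-C3 rises to a double bond, while C8-C1, C3-C6 and C7-O2 each drop to a single bond.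

The forecaster expected the aldehyde to act as the electron-poor partner toward the diene. It reasoned that the barrier would go with how well the aldehyde could accept electron density at the transition state. The forecaster reasoned that the fluorine would pull density through the bonds and make C7 more electrophilic. The 3-furyl ring behind its methylene would offer no direct conjugation with the carbonyl, and that aldehyde would behave like a plain alkyl aldehyde. The forecaster expected the fluoro member to have the lower barrier, and it guessed a figure for the gap typical of inductive activation through one intervening carbon.

Here the level is ωB97M-V/def2-TZVP//B3LYP-D3(BJ)/def2-SVP in the gas phase, energies are told in electronic energy and a barrier is measured from the separated molecules, save where something else is named. On the direction, the blind forecast that the fluoro member would have the lower barrier holds: the barrier in electronic energy above the separated molecules at ωB97M-V/def2-TZVP//B3LYP-D3(BJ)/def2-SVP in the gas phase for the 3-furyl member, 23.5 kcal/mol, is higher than that for the fluoro member, 22.3 kcal/mol. The blind forecast of 2.5 kcal/mol for the gap by which the fluoro member would lie below the other, both barriers taken in electronic energy above the separated molecules at ωB97M-V/def2-TZVP//B3LYP-D3(BJ)/def2-SVP in the gas phase, came out 1.3 kcal/mol too large, which counts as a hit. The barrier in electronic energy above the separated molecules at ωB97M-V/def2-TZVP//B3LYP-D3(BJ)/def2-SVP in the gas phase of the 3-furyl member lies 1.2 kcal/mol above that of the fluoro member.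

Now the transition states, bond by bond. Bond orders are Wiberg bond orders in the IAO basis, at B3LYP-D3(BJ)/def2-SVP. The methylene stands on C7. The bond to ask about next is C8-C7, the new bond at that carbon. C8-C7 at the transition state of the 3-furyl member, 1.96 Å, is shorter than that bond at the transition state of the fluoro member, 2.00 Å. Then comes C6-O2, the new bond at the oxygen. Side by side, the fluoro member shows lengths of 2.00 Å for C8-C7 and 2.04 Å for C6-O2 at the transition state of the fluoro member. The 3-furyl member shows lengths of 1.96 Å for C8-C7 and 2.06 Å for C6-O2 at the transition state of the 3-furyl member. Across the pair, the two members are about the same in the C6-O2 distance, the mean share of their change in bond order that the two forming bonds have made and the synchronicity, all at the transition state. Within each member, at the transition state of the fluoro member, C6-O2 is less advanced than C8-C7, and C8-C7 is further along than C6-O2 at the transition state of the 3-furyl member. As for the place of the saddle point on the path, the transition state is central in both members.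

The step ends at `C[C@@H]1C=C[C@H](Cl)O[C@@H]1CF` for the fluoro member and at `C[C@H]1C=C[C@@H](Cl)O[C@H]1Cc1ccoc1` for the 3-furyl member. The reaction energy in electronic energy between the separate, relaxed molecules of the two sides at ωB97M-V/def2-TZVP//B3LYP-D3(BJ)/def2-SVP in the gas phase for the 3-furyl member, -26.2 kcal/mol, is higher than that for the fluoro member, -30.1 kcal/mol. One last item to keep beside the main barriers: the barrier in electronic energy above the separated molecules at B3LYP-D3(BJ)/def2-SVP in the gas phase for the fluoro member, 16.6 kcal/mol, is lower than that for the 3-furyl member, 18.1 kcal/mol.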